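In the azimine `C/[N:7]=[N+:8](\C)[N-:6]C(=O)C(F)(F)F`, N7 and N8 each carry a methyl group, and N6 carries a trifluoroacetyl group through its carbonyl carbon. The three nitrogens stand in a chain, with N7 double-bonded to N8 and N8 single-bonded to N6; the formal positive charge stands on N8, the formal negative charge on N6. The alkene `COC(=O)O[CH:1]=[CH2:9]` has two different ends: C1 holds the oxygen of the methoxycarbonyloxy group and one hydrogen, and C9 is a methylene end with two hydrogens. The step as drawn is `C/[N:7]=[N+:8](\C)[N-:6]C(=O)C(F)(F)F.COC(=O)O[CH:1]=[CH2:9]>>COC(=O)O[C@@H:1]1[N:6](C(=O)C(F)(F)F)[N:8](C)[N:7](C)[CH2:9]1`. As drawn, from left to right, this step is a 1,3-dipolar cycloaddition of an azimine to an alkene.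

Two bonds form in it: N7-C9 joins one end of the nitrogen chain to the methylene end, and N6-C1 joins the other end of the chain to the oxygen-bearing carbon. The product `COC(=O)O[C@H:1]1[CH2:9][N:7](C)[N:8](C)[N:6]1C(=O)C(F)(F)F` holds a ring of five atoms: C1, N6, N8, N7 and C9. N7-N8 drops to a single bond, and C9-C1 drops to a single bond. N8 and N6 carry no formal charge in the product as drawn, and the methyl, trifluoroacetyl and methoxycarbonyloxy groups stay on the atoms that held them. The transition state in the calculation is the exo one, the reference group being the methoxycarbonyloxy group on C1.

From here on, energies are given in electronic energy at B3LYP-D3(BJ)/def2-SVP in the gas phase, unless something else is named, and a barrier is counted from the complex of the two partners. Likewise, by bond order is meant the Wiberg bond order in the IAO basis. What is open now is where the transition state lies and how high it stands.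

Where on the path does the transition state lie? The transition state lies at 46% of the stretch of the path in which the bonds change. Judged by how far the bond changes have come, the transition state is early. The atoms to look at there are N7 and C9 on one new bond, N6 and C1 on the other. 46% into the stretch of the path in which the bonds change, the electronic energy at B3LYP-D3(BJ)/def2-SVP in the gas phase stands at 13.4 kcal/mol above the complex of the two partners; N7-C9 is 2.05 Å long (bond order 0.43), N6-C1 is 2.30 Å long (0.27).

How high is the barrier at that point? The calculation finds a barrier in electronic energy above the complex of the two partners at B3LYP-D3(BJ)/def2-SVP in the gas phase that comes to 13.4 kcal/mol. Beside it stands a barrier in electronic energy above the complex of the two partners at ωB97M-V/def2-TZVP//B3LYP-D3(BJ)/def2-SVP in the gas phase that comes to 18.5 kcal/mol. The path has a single stage.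

What do N7-C9 and N6-C1 look like further along the stretch? 99% into the stretch of the path in which the bonds change, the electronic energy at B3LYP-D3(BJ)/def2-SVP in the gas phase stands at 20.1 kcal/mol below the complex of the two partners; N7-C9 is 1.47 Å long (bond order 0.99), N6-C1 is 1.61 Å long (0.84). The point at 99% of that stretch is not the path's end: its energy stands 11.4 kcal/mol above the minimum at the product end of the path. The step carries a reaction energy of -31.5 kcal/mol in electronic energy between the minima at the two ends of the path at B3LYP-D3(BJ)/def2-SVP in the gas phase.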